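`CC(=O)OC[C@:1]1(C(F)(F)F)[CH2:2][C:9](=O)[O:3]1>>CC(=O)OC[C:1](C(F)(F)F)=[O:3].O=[C:9]=[CH2:2]`

`O=[C:9]1[CH2:2][C@@:1](c2cc(F)cc(F)c2)(C(F)(F)F)[O:3]1>>O=[C:9]=[CH2:2].Fc1cc(F)cc([C:1](C(F)(F)F)=[O:3])c1`

Taken from left to right as drawn, the one reaction is a [2+2] cycloreversion of a beta-lactone to a ketene and a carbonyl compound and so is the other.

The acetoxymethyl member carries an acetoxymethyl group on C1, and the 3,5-difluorophenyl member carries a 3,5-difluorophenyl group at that position: this is the single change between the two structures. Each left-hand side is one molecule, a beta-lactone with a four-membered ring. Its ring atoms are C1, C2, C9 and O3, with C9 the carbonyl carbon and C2 a methylene carbon, and C1 bears the trifluoromethyl group and the varied group. Each right-hand side is two separate molecules: the ketene, which holds C2 and C9, and a carbonyl compound, in which C1 bears O3. In both members the bonds C2-C1 and O3-C9 break. C1-O3 rises to a double bond, and C2-C9 rises to a double bond. No bond forms between atoms that are unbonded on the left-hand side. The changed group sits directly on C1, an atom whose bonds change, on both sides of each reaction. On the left-hand side it stands next to C2 and O3, and further off from C9. On the right-hand side it belongs to the carbonyl compound, and the ketene holds no part of it. In the acetoxymethyl member, C1 is bonded to the methylene carbon of the group, and the ester lies beyond that carbon. In the 3,5-difluorophenyl member, C1 is bonded to a carbon of the benzene ring, and the two fluorine atoms lie further off on that ring.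

A difference of 1.0 kcal/mol or less is too close to call; above that, the lower reaction energy is the more negative or less positive one; right-hand side less left-hand side, taken between the separate, relaxed molecules of the two sides: that is either member's reaction energy; what is compared throughout is the reaction energy at B3LYP-D3(BJ)/def2-SVP in the gas phase; structures are not part of the comparison: reactants and products are those of B3LYP-D3(BJ)/def2-SVP, and so are the harmonic frequencies; the conditions behind a free energy are an ideal gas at 1 atm for each molecule, and 298.15 K; two product molecules have more free motion than the one reactant had, and only the free energy counts that gain of entropy.

For the reaction energy in electronic energy the calculation returns 36.4 kcal/mol for the acetoxymethyl member and 31.3 kcal/mol for the 3,5-difluorophenyl member; the two differ by 5.1 kcal/mol, with the 3,5-difluorophenyl member the lower.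

The acetoxymethyl member has a reaction energy of 18.5 kcal/mol in free energy, the 3,5-difluorophenyl member one of 14.2 kcal/mol; the 3,5-difluorophenyl member's reaction energy is the lower of the two, by 4.3 kcal/mol.

Subtracting the acetoxymethyl member's reaction energy from the 3,5-difluorophenyl member's gives the energy of a formal exchange: the 3,5-difluorophenyl member's reaction forwards, the acetoxymethyl member's backwards.

On going from electronic energy to free energy the reaction energy of the acetoxymethyl member shifts by -17.9 kcal/mol, the one of the 3,5-difluorophenyl member by -17.1 kcal/mol; with its sign, the difference is -5.1 kcal/mol before and -4.3 kcal/mol after the change, 0.8 kcal/mol apart.

For this class the count runs over 170 pairs, which draw on 138 reactions: a reaction energy shifts by 17.6 kcal/mol in the median, a difference by 0.6 kcal/mol (sizes only); eight in ten differences change by 1.1 kcal/mol at most; ranking is possible in electronic energy for 136 pairs: in free energy the ranking comes out the same in 124, opposite in none, too close to call in 12; this pair is part of that count.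

If a further pair from the class is to be judged, no correction is applied: the difference in electronic energy is taken over in free energy, and eight times out of ten that misses by 1.1 kcal/mol or less; the ranking is kept in 124 of 136 ranked pairs; one reaction energy alone shifts by 17.6 kcal/mol in the median, at least double the 0.6 kcal/mol of a difference; whether the harmonic treatment is right in itself, these counts do not say.

This pair: a change of 0.8 kcal/mol in the difference, within the 1.1 kcal/mol that covers eight pairs in ten; and the 3,5-difluorophenyl member keeps the lower reaction energy from electronic energy to free energy.

How often such an estimate holds was counted on some computed cases of the class; for further cases it may hold less often.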